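`COC(=O)[C:3]1=[CH:5][CH:6]=[CH:2][CH2:1][S:7]1>>COC(=O)[C:3](/[CH:5]=[CH:6]\[CH:2]=[CH2:1])=[S:7]` and `CC(=O)N(C)[C:3]1=[CH:5][CH:6]=[CH:2][CH2:1][S:7]1>>CC(=O)N(C)[C:3](/[CH:5]=[CH:6]\[CH:2]=[CH2:1])=[S:7]`.

As drawn, from left to right, either reaction is a six-electron ring opening of a 2H-thiopyran, in which the bond from sulfur to the saturated ring carbon breaks, to an open-chain thiocarbonyl compound with a cis middle double bond.

The two structures differ at one position, the group on C3. The methoxycarbonyl member carries an ester group there, joined to C3 through its carbonyl carbon. The acetyl(methyl)amino member carries a nitrogen there, and that nitrogen also bears one methyl group and one acetyl group. The ring and its remaining atoms are the same in both. Each reactant is a six-membered ring of one sulfur atom and five carbon atoms. Read round from sulfur, the ring runs S7, C1, C2, C6, C5, C3 and back to S7, with C1 as the saturated methylene carbon. In both reactions S7-C1 breaks, and no new bond forms between atoms that were apart. Along the ring, S7-C3 rises to a double bond, C5-C3 drops to a single bond, C6-C5 rises to a double bond, C2-C6 drops to a single bond and C1-C2 rises to a double bond. The varied group thus sits on C3, an end of both S7-C3 and C5-C3, and C3 stands next to S7, an end of the breaking bond. The product of each member is an open chain in which C3 holds the varied group and the thiocarbonyl sulfur S7, and the chain ends in a methylene group at C1.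

The energies at both levels rest on the geometries optimised at B3LYP-D3(BJ)/def2-SVP; the numbers compared are electronic energies in the gas phase; the two barriers have one kind of zero: the reactant at its lowest located minimum; gaps of 1.0 kcal/mol or less are left uncalled.

The methoxycarbonyl member's barrier stands at 34.7 kcal/mol and the acetyl(methyl)amino member's at 31.7 kcal/mol at M06-2X/def2-TZVP: the two lie 3.0 kcal/mol apart, and the acetyl(methyl)amino member has the lower barrier.

At ωB97M-V/def2-TZVP the barrier is 35.8 kcal/mol for the methoxycarbonyl member and 33.1 kcal/mol for the acetyl(methyl)amino member: the acetyl(methyl)amino member has the lower one, by 2.7 kcal/mol.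

Between M06-2X/def2-TZVP and ωB97M-V/def2-TZVP the two barriers move by +1.1 kcal/mol (the methoxycarbonyl member) and +1.4 kcal/mol (the acetyl(methyl)amino member); the gap between the two, counted as the acetyl(methyl)amino member's barrier less the methoxycarbonyl member's, changes from -3.0 kcal/mol to -2.7 kcal/mol, by 0.3 kcal/mol.

With 263 pairs of 242 reactions of this class counted, 1.2 kcal/mol is the median size of a barrier's move and 0.2 kcal/mol that of a gap's; eight of ten gaps move by 0.4 kcal/mol or less; among the 154 pairs with a called gap at M06-2X/def2-TZVP the order is the same at ωB97M-V/def2-TZVP for 148, the other way round for none and too close to call for 6; the count holds this pair too.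

Should a further pair of this class come up, the gap at ωB97M-V/def2-TZVP is usually found within 0.4 kcal/mol of the gap at M06-2X/def2-TZVP; a single barrier is another matter: its median move, 1.2 kcal/mol, is at least twice the gap's, 0.2 kcal/mol; the 0.4 kcal/mol comes from the spread of the gaps' moves and holds nothing of the error of either level.

For this pair the gap's move is 0.3 kcal/mol: within the 0.4 kcal/mol of eight in ten; the order of the two holds, with the acetyl(methyl)amino member the lower at M06-2X/def2-TZVP as at ωB97M-V/def2-TZVP.

How often such an estimate holds was counted on some computed cases of the class; for further cases it may hold less often.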